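`FC(F)(F)[C:2]#[N+:1][O-:8].COC(=O)[C:7]#[C:3]C(F)(F)F`

Student: When these two molecules close to the isoxazole, what happens to the atoms on the way, and where on that way is the top of the hill?

Tutor: Start with the ring of atoms in which the bonds change. It has five members: C2, N1 and O8 from one molecule, C3 and C7 from the other. The three-atom partner is `FC(F)(F)[C:2]#[N+:1][O-:8]`. In it C2 carries a trifluoromethyl group and is drawn with a triple bond to N1, N1 has the formal positive charge, and O8 has the formal negative charge. The two-atom partner is `COC(=O)[C:7]#[C:3]C(F)(F)F`, an alkyne in which C7 bears the methyl ester group and C3 bears a second trifluoromethyl group. The product is `COC(=O)[c:7]1[o:8][n:1][c:2](C(F)(F)F)[c:3]1C(F)(F)F`.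

Compare the two sides of the equation and the bookkeeping is quick. C2-C3 forms, and O8-C7 forms, so the chain of three atoms is tied at both its ends to the two alkyne carbons and a ring closes. Inside the ring, the triple bonds C2-N1 and C3-C7 are drawn in the product as ring bonds of the heterocycle. The ester ends up on the carbon next to the ring oxygen, and the two trifluoromethyl groups end up on neighbouring carbons.

That leaves the questions the drawing cannot answer. Does the path have a stop on the way? Where does the transition state lie? How high is it? How far have C2-C3 and O8-C7 come at the top, and how far are they once the energy has gone below the start?

Two conventions before any number. For the energies, energies are given in electronic energy at B3LYP-D3(BJ)/def2-SVP in the gas phase, unless something else is named, and a barrier is counted from the complex of the two partners. For the bonds, bond orders are Wiberg bond orders in the IAO basis and charges are IAO charges.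

On the question of a stop, the path runs in one stage. There is then a single saddle point to locate, and the transition state comes at 27% of the stretch of the path in which the bonds change; judged by how far the bond changes have come, the transition state is early.

Now walk the path from the reactant end. The thing to look at in the molecule is the pair of gaps between the ends of the three-atom chain and the two alkyne carbons. Close to the top, at 25% of the stretch of the path in which the bonds change the electronic energy at B3LYP-D3(BJ)/def2-SVP in the gas phase is 14.1 kcal/mol above the complex of the two partners, with C2-C3 at 2.24 Å (bond order 0.26), O8-C7 at 2.38 Å (0.17).

The height of the hill itself comes out as a barrier of 14.1 kcal/mol in electronic energy above the complex of the two partners at B3LYP-D3(BJ)/def2-SVP in the gas phase. On the same geometries, a second method yields a barrier of 15.9 kcal/mol in electronic energy above the complex of the two partners at ωB97M-V/def2-TZVP//B3LYP-D3(BJ)/def2-SVP in the gas phase.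

Beyond the top, keep your eye on the same two gaps and ask when each has covered the middle of its change. The carbon-carbon contact has its own mark: C2-C3 is half changed at 47% of the stretch of the path in which the bonds change. The oxygen-carbon contact has another: O8-C7 is half changed at 60% of that stretch.

Finally, go on toward the product end and read off lengths and bond orders of the two closing bonds once again: at 74% of the stretch of the path in which the bonds change the electronic energy at B3LYP-D3(BJ)/def2-SVP in the gas phase is 23.6 kcal/mol below the complex of the two partners, with C2-C3 at 1.62 Å (bond order 0.99), O8-C7 at 1.81 Å (0.76).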